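The structures as drawn put a ring carbonyl group beside one reacting nitrogen and a trifluoroacetyl group on one reacting alkene carbon: `O=C1CC[N+:3](=[CH2:4])[N-:2]1.O=C(C(F)(F)F)[CH:8]=[CH2:5]>>O=C1CC[N:3]2[CH2:4][C@H:8](C(=O)C(F)(F)F)[CH2:5][N:2]12`. As drawn, from left to right, this step is a 1,3-dipolar cycloaddition of an azomethine imine to an alkene.

The azomethine imine `O=C1CC[N+:3](=[CH2:4])[N-:2]1` is overall neutral and carries two formal charges. Its ring has five members: two nitrogen atoms, a carbonyl carbon and two methylene carbons. N2 bears the formal negative charge and is bonded to the carbonyl carbon and to N3. N3 bears the formal positive charge, is bonded to a ring methylene carbon, and is double-bonded to C4, a methylene carbon outside the ring. The alkene `O=C(C(F)(F)F)[CH:8]=[CH2:5]` has C5 as its terminal methylene carbon, with two hydrogens. C8, the other carbon of the double bond, carries one hydrogen and the trifluoroacetyl group, a carbonyl carbon bonded to C8 and to a trifluoromethyl group. The product `O=C1CC[N:3]2[CH2:4][C@H:8](C(=O)C(F)(F)F)[CH2:5][N:2]12` is a neutral bicycle with no formal charges, in which two five-membered rings share the bond between the two nitrogen atoms. Two new bonds appear on the product side. C4-C8 forms between the methylene end of the azomethine imine and the substituted alkene carbon. N2-C5 forms between the negatively charged nitrogen and the terminal alkene carbon. C4-N3 drops to a single bond, and C8-C5 drops to a single bond; no bond between two atoms is gone on the product side. C8 is drawn as a stereocentre, bearing hydrogen, the trifluoroacetyl group, C4 and C5.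

By reaction energy is meant the difference between the separate, relaxed molecules of the two sides; both levels are run on one set of geometries, from B3LYP-D3(BJ)/def2-SVP; the energies are electronic, in the gas phase. For this step the calculation gives a reaction energy of -41.2 kcal/mol at M06-2X/def2-TZVP and of -44.2 kcal/mol at ωB97M-V/def2-TZVP; the shift is -3.0 kcal/mol. For this class (238 counted steps), the shift has its median at -2.9 kcal/mol; -3.4 kcal/mol to -2.3 kcal/mol holds eight of ten; this step is among those counted and lies inside that span. With a further step of this class in hand, its reaction energy at M06-2X/def2-TZVP less 2.9 kcal/mol stands for the one at ωB97M-V/def2-TZVP, give or take 0.6 kcal/mol (how far that span reaches from its median); what the margin covers is the shift's spread among the counted steps, not the error of either level. Worked on this step, -41.2 kcal/mol less 2.9 kcal/mol makes -44.1 kcal/mol; the value computed at ωB97M-V/def2-TZVP is -44.2 kcal/mol, 0.1 kcal/mol away, inside the margin.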